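Read as drawn, the reactant `N[N:8]1C[CH:1]=[CH:6]N[C:4]1=O` is a six-membered ring. N8 bears an exocyclic amino group and is bonded to the carbonyl carbon C4 on one side and to a methylene group on the other. That methylene group leads to C1, which is joined by a double bond to C6, and C6 carries the ring nitrogen with its hydrogen, which in turn closes back to C4. C4 thus stands between two nitrogen atoms and holds the carbonyl oxygen.

The product `N[N:8]1C[CH:1]1[CH:6]1N[C:4]1=O` contains two three-membered rings linked through C1 and C6. To reach it, N8-C4 breaks, N8-C1 forms and closes a ring of N8, the methylene carbon and C1, and C4-C6 forms and closes a ring of C4, C6 and the nitrogen between them. C6-C1 drops to a single bond. At the saddle point the reacting atoms N8, C1, C6 and C4 form a ring of four atoms.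

The saddle point and the minima on both sides of it were optimised at B3LYP-D3(BJ)/def2-SVP; every other level enters as a single point on those geometries. Three questions are open. How high is the barrier at the level of the geometries? What do the other two levels give for it? By how much does each number move against the first?

On conventions, barriers are counted from the minimum at the reactant end of the path; unless something else is named they are given in electronic energy, in the gas phase, at B3LYP-D3(BJ)/def2-SVP.

For this rearrangement, the barrier in electronic energy above the minimum at the reactant end of the path in the gas phase, always with the saddle point and the minima on both sides as optimised at B3LYP-D3(BJ)/def2-SVP, comes to 115.6 kcal/mol at B3LYP-D3(BJ)/def2-SVP, 115.1 kcal/mol at B3LYP/def2-SVP and 112.0 kcal/mol at M06-2X/def2-TZVP.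

The reaction energies come next, in the same order of levels. At the level of the geometries the calculation gives a reaction energy of 75.8 kcal/mol in electronic energy between the minima at the two ends of the path at B3LYP-D3(BJ)/def2-SVP in the gas phase. Leaving the dispersion term aside, it gives a reaction energy of 74.1 kcal/mol in electronic energy between the minima at the two ends of the path at B3LYP/def2-SVP//B3LYP-D3(BJ)/def2-SVP in the gas phase. The third level gives a reaction energy of 67.5 kcal/mol in electronic energy between the minima at the two ends of the path at M06-2X/def2-TZVP//B3LYP-D3(BJ)/def2-SVP in the gas phase.

Now the shifts of the barrier. For the dispersion term the calculation finds that at B3LYP-D3(BJ)/def2-SVP, in electronic energy, the D3(BJ) dispersion term moves the barrier, counted from the minimum at the reactant end of the path, by 0.5 kcal/mol, which counts as about the same. For the third level it finds that going from B3LYP-D3(BJ)/def2-SVP to M06-2X/def2-TZVP//B3LYP-D3(BJ)/def2-SVP, in electronic energy in the gas phase, lowers the barrier, counted from the minimum at the reactant end of the path, by 3.6 kcal/mol.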